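`C[C@H:2]1[CH:6]=[C:4](c2ccccc2)[CH2:1][O:5][C:9]1=O`

The reactant is a six-membered ring with one oxygen atom in it. C2 bears the methyl group and is bonded to C9, the carbonyl carbon of the ester group. C9 is joined to the ring oxygen O5, and O5 is joined to the methylene carbon C1. C4 bears the phenyl group and shares the ring double bond with C6, which is bonded to C2. The step as drawn is `C[C@H:2]1[CH:6]=[C:4](c2ccccc2)[CH2:1][O:5][C:9]1=O>>C/[CH:2]=[CH:6]\[C:4](c1ccccc1)=[CH2:1].O=[C:9]=[O:5]`. As drawn, from left to right, this step is a retro-hetero-Diels-Alder loss of carbon dioxide from a 3,6-dihydro-2-pyranone to a diene. Two bonds break, C2-C9 and C1-O5. C2-C6 rises to a double bond, C4-C1 rises to a double bond, O5-C9 rises to a double bond, and C6-C4 drops to a single bond. The methyl group ends on a terminal carbon of the new diene, the phenyl group stays on its inner carbon C4, and C1 becomes a methylene end. C9 and O5 leave with the carbonyl oxygen as carbon dioxide.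

How high is the saddle point that connects these structures? One saddle point carries several correct barriers, so which number is meant when the height is quoted? In which direction does the number move when the kind of energy changes?

Throughout, the level is ωB97M-V/def2-TZVP//B3LYP-D3(BJ)/def2-SVP in the gas phase and the energies are given in electronic energy, unless something else is named; a barrier is counted from the reactant at its lowest located minimum. The starting number is the bare electronic energy: the step has a barrier in electronic energy above the reactant at its lowest located minimum at ωB97M-V/def2-TZVP//B3LYP-D3(BJ)/def2-SVP in the gas phase that comes to 52.1 kcal/mol. The next kind of energy brings in the zero-point energy of the reactant and the saddle point. That correction leaves the step with a barrier in electronic energy with zero-point energy above the reactant at its lowest located minimum at ωB97M-V/def2-TZVP//B3LYP-D3(BJ)/def2-SVP in the gas phase that comes to 49.5 kcal/mol. Enthalpy comes next, and for this step the calculation arrives at a barrier in enthalpy above the reactant at its lowest located minimum at ωB97M-V/def2-TZVP//B3LYP-D3(BJ)/def2-SVP in the gas phase that comes to 49.8 kcal/mol. How does the free energy place the same saddle point? The step stands at a barrier in free energy (harmonic, 1 atm) above the reactant at its lowest located minimum at ωB97M-V/def2-TZVP//B3LYP-D3(BJ)/def2-SVP in the gas phase that comes to 49.1 kcal/mol. Going from electronic energy to free energy (harmonic, 1 atm) at B3LYP-D3(BJ)/def2-SVP in the gas phase lowers the barrier, counted from the reactant at its lowest located minimum, by 3.0 kcal/mol. The low modes admit a second treatment, and with it the step has a barrier in free energy (low modes after Grimme, 1 atm) above the reactant at its lowest located minimum at ωB97M-V/def2-TZVP//B3LYP-D3(BJ)/def2-SVP in the gas phase that comes to 49.2 kcal/mol.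

The standard state of a free energy for a dissolved species is the fixed reference concentration to which that species is referred, in place of a fixed reference pressure of the gas. On that footing the step has a barrier in free energy (harmonic, 1 M) above the reactant at its lowest located minimum at ωB97M-V/def2-TZVP//B3LYP-D3(BJ)/def2-SVP in the gas phase that comes to 49.1 kcal/mol. With the second treatment of the low modes it has a barrier in free energy (low modes after Grimme, 1 M) above the reactant at its lowest located minimum at ωB97M-V/def2-TZVP//B3LYP-D3(BJ)/def2-SVP in the gas phase that comes to 49.2 kcal/mol.

Where does the step lead once the saddle point is passed? The path ends with a -1.5 kcal/mol reaction energy in electronic energy between the minima at the two ends of the path at B3LYP-D3(BJ)/def2-SVP in the gas phase. The step closes with a -0.8 kcal/mol reaction energy in electronic energy between the minima at the two ends of the path at ωB97M-V/def2-TZVP//B3LYP-D3(BJ)/def2-SVP in the gas phase.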